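Which groups sit on the reacting atoms? The drawing answers that much before any energy is known: `CC/[CH:4]=[CH:3]/[CH:7]=[CH2:2].O=C[C:1](F)=[CH2:8]>>CC[C@@H:4]1[CH:3]=[CH:7][CH2:2][C@:1](F)(C=O)[CH2:8]1`. The ethyl group sits on C4, at one end of the chain C4, C3, C7, C2, and C2 is a bare methylene end. In the other molecule C1 carries a fluorine and a formyl group, and its neighbour C8 is a methylene end. As drawn, from left to right, this step is a Diels-Alder reaction. Two bonds form, C2-C1 and C4-C8, and a ring of six atoms closes in the product. C7-C3 rises to a double bond, while C2-C7, C3-C4 and C1-C8 each drop to a single bond. The transition state in the calculation is the endo one, with the formyl group s-cis to the C1-C8 double bond.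

What should the height of the climb be? From the structures alone the forecaster reasoned that the ethyl group would push electron density toward the diene terminus. It expected the formyl group to pull density from the alkene and the two partners to match well in orbital energy. On balance the fluorine should change the barrier only slightly. That pairing of the new bonds and the substituted diene end should put the barrier somewhat above the bare parent reaction. The forecaster reasoned that trading two pi bonds for two sigma bonds would make the reaction favourable. It also expected some relief at C1 once that carbon was saturated.

Before any number can mean anything, one has to ask what it is counted from and how it was obtained. The level is ωB97M-V/def2-TZVP//B3LYP-D3(BJ)/def2-SVP in the gas phase, the energies are given in electronic energy and a barrier is counted from the separated molecules, unless something else is named. With that agreed, how high is the climb? The calculation gives a 17.1 kcal/mol barrier above the separated molecules, in electronic energy at ωB97M-V/def2-TZVP//B3LYP-D3(BJ)/def2-SVP in the gas phase. The blind forecast of 21.5 kcal/mol for the barrier in electronic energy above the separated molecules at ωB97M-V/def2-TZVP//B3LYP-D3(BJ)/def2-SVP in the gas phase proved 4.4 kcal/mol too high.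

Does the count have to begin at the separated molecules? The two partners can first settle into a complex, the minimum at the reactant end of the path. Starting there, the path shows an 18.8 kcal/mol barrier above the complex of the two partners, in electronic energy at ωB97M-V/def2-TZVP//B3LYP-D3(BJ)/def2-SVP in the gas phase. How far apart do the two zeros lie? Counted from the complex of the two partners the barrier in electronic energy at B3LYP-D3(BJ)/def2-SVP in the gas phase is 3.1 kcal/mol higher than counted from the separated molecules. Keep basis-set superposition in mind: with a double-zeta basis, partners that sit close use each other's basis functions, so the complex and the saddle point both come out a few kcal/mol too low relative to the separated molecules.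

Next comes the method: what becomes of the number when the structures stay fixed and only the energy evaluation changes? Level after level on the same structures (the saddle point and the minima on both sides, from B3LYP-D3(BJ)/def2-SVP), the barrier in electronic energy above the separated molecules in the gas phase reads 10.0 kcal/mol at B3LYP-D3(BJ)/def2-SVP, 14.0 kcal/mol at M06-2X/6-311+G(d,p), 12.7 kcal/mol at M06-2X/6-31G(d), 16.0 kcal/mol at M06-2X/def2-TZVP and 17.1 kcal/mol at ωB97M-V/def2-TZVP. Take the shifts one at a time. Set against B3LYP-D3(BJ)/def2-SVP, M06-2X/6-31G(d)//B3LYP-D3(BJ)/def2-SVP raises the barrier, counted from the separated molecules, by 2.7 kcal/mol; both barriers are in electronic energy in the gas phase. In the same way, set against B3LYP-D3(BJ)/def2-SVP, M06-2X/6-311+G(d,p)//B3LYP-D3(BJ)/def2-SVP raises the barrier, counted from the separated molecules, by 4.0 kcal/mol; both barriers are in electronic energy in the gas phase. And set against B3LYP-D3(BJ)/def2-SVP, M06-2X/def2-TZVP//B3LYP-D3(BJ)/def2-SVP raises the barrier, counted from the separated molecules, by 6.0 kcal/mol; both barriers are in electronic energy in the gas phase.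

Where does the step lead? The path ends with a -42.0 kcal/mol reaction energy between the minima at the two ends of the path, in electronic energy at ωB97M-V/def2-TZVP//B3LYP-D3(BJ)/def2-SVP in the gas phase. The geometry's own method shows a -37.3 kcal/mol reaction energy between the minima at the two ends of the path, in electronic energy at B3LYP-D3(BJ)/def2-SVP in the gas phase. The separate molecules show a -48.1 kcal/mol reaction energy between the separate, relaxed molecules of the two sides, in electronic energy at ωB97M-V/def2-TZVP//B3LYP-D3(BJ)/def2-SVP in the gas phase. The blind forecast of -36.0 kcal/mol for the reaction energy in electronic energy between the separate, relaxed molecules of the two sides at ωB97M-V/def2-TZVP//B3LYP-D3(BJ)/def2-SVP in the gas phase proved 12.1 kcal/mol too high.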